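`O=[C:2]1[CH:6]=[C:7](c2ccccc2)[C@H:9]1C1CC1`

Bonds to sort out for this one: C2-C9 breaks, C2-C6 rises to a double bond, C7-C9 rises to a double bond, and C6-C7 drops to a single bond. That break is the one connection lost, and no pair of atoms that starts apart ends up joined. The whole change, with labels, is `O=[C:2]1[CH:6]=[C:7](c2ccccc2)[C@H:9]1C1CC1>>O=[C:2]=[CH:6]/[C:7](c1ccccc1)=[CH:9]\C1CC1`.

Reactant first: `O=[C:2]1[CH:6]=[C:7](c2ccccc2)[C@H:9]1C1CC1`. It is a four-membered carbon ring, and going round it the atoms run C2, C6, C7, C9 and back to C2. C2 is the ketone carbon, with its oxygen outside the ring, and it carries nothing else. C6 has one hydrogen and is the ring's alkene carbon next to the ketone carbon. C7 is the other alkene carbon, has no hydrogen, and bears the phenyl group. C9 is the one saturated ring atom. It has one hydrogen and the cyclopropyl group, and it is the stereocentre of the molecule as drawn. So the two substituents stand on neighbouring ring atoms, phenyl on C7 and cyclopropyl on C9, and C9 is also bonded directly to the ketone carbon.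

Product: `O=[C:2]=[CH:6]/[C:7](c1ccccc1)=[CH:9]\C1CC1`. The four carbons are still in the same sequence, but now as an open chain, with C2 and C9 as its two ends. C2 keeps its oxygen and is doubly bonded on both sides, which gives a cumulated oxygen-carbon-carbon unit at that end of the chain. C6 keeps its hydrogen and stands between that unit and C7. The phenyl group stays on C7. At the other end, C9 keeps its hydrogen and the cyclopropyl group, and it is now an alkene carbon, no longer a stereocentre. The phenyl ring and the three-membered ring come through unchanged as drawn.

42 reactions that we have computed ourselves make up a card of this reaction's class: each, as drawn, an electrocyclic ring opening of a cyclobutenone to a vinylketene, each with a path that joins its two ends; all of them have an alkyl group as their varied group. At ωB97M-V/def2-TZVP//B3LYP-D3(BJ)/def2-SVP in the gas phase, all energies are electronic; a barrier counts from the minimum at the reactant end of the path. On the card the middle eight tenths of the barriers run from 25.0 kcal/mol to 33.3 kcal/mol, around a median of 29.1 kcal/mol. Tried on its own members, each left out in turn, the median of the others misses the calculated barrier by 2.5 kcal/mol on the mean; 48% of these estimates lie within two kcal/mol. This reaction's own estimate, made without it, is 29.1 kcal/mol. The barrier from the calculation itself is 31.1 kcal/mol. Against the card's middle eight tenths this barrier lies inside the span. The estimate is 2.0 kcal/mol too low; this miss is about as large as the card's mean error, 2.5 kcal/mol. At the saddle point, for C2-C9 eight of ten of the card's reactions have 2.09 Å to 2.19 Å, the card estimates 2.12 Å, and the calculation gives 2.11 Å. By how far its bonds have changed, this is a central transition state.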